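`O=S(=O)(c1ccccc1)[CH:6]=[N+:1]=[N-:9].c1coc([C:8]#[CH:4])n1`

Groups at the reacting atoms, straight off the drawing: a phenylsulfonyl group sits directly on the diazo carbon C6, which also carries one hydrogen. On the alkyne side, an oxazole ring sits directly on C8, and the neighbouring alkyne carbon C4 carries one hydrogen. The reaction as drawn: `O=S(=O)(c1ccccc1)[CH:6]=[N+:1]=[N-:9].c1coc([C:8]#[CH:4])n1>>O=S(=O)(c1ccccc1)[C@@H:6]1[N:1]=[N:9][C:8](c2ncco2)=[CH:4]1`

The step drawn here, read from left to right, is a 1,3-dipolar cycloaddition of a diazo compound to an alkyne.

Now the partners, one at a time. The diazo compound offers a chain of three reacting atoms: C6, N1, N9. N1 is the middle atom, drawn with a formal plus charge. N9 is the end atom, drawn with a formal minus charge, and it bears no substituent. C6 is bonded to the sulfonyl sulfur, and that sulfur carries two oxygens and the phenyl ring. The other partner is a terminal alkyne, with C8 and C4 joined by the triple bond. Its oxazole ring is attached through the ring carbon that lies between the ring oxygen and the ring nitrogen.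

Which ends pair up? C6 pairs with C4, and N9 pairs with C8. Two bonds form: C6-C4 and N9-C8. C6-N1 drops to a single bond, and C4-C8 drops to a double bond. N1 and N9 are drawn with a double bond on both sides of the arrow, and the two formal charges are gone on the product side. The phenyl ring, the sulfonyl oxygens and the oxazole ring are drawn unchanged.

The product has a new ring made of C6, N1, N9, C8 and C4. C6 now bears four different partners and is drawn as a stereocentre, while C8 keeps the oxazole ring and C4 keeps its hydrogen.

In this class two molecules meet at the saddle point; level, geometries and harmonic frequencies: B3LYP-D3(BJ)/def2-SVP, gas phase; both barriers count from the separated molecules.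

Zero-point energy is what a molecule's vibrations keep at absolute zero; a barrier takes in its change from starting point to saddle point.

In electronic energy 8.3 kcal/mol, with zero-point energy 9.1 kcal/mol: this reaction's correction comes to +0.8 kcal/mol.

227 reactions of the class are counted: their median correction is +0.8 kcal/mol, and four of five run from +0.5 kcal/mol to +1.2 kcal/mol.

A margin of 0.4 kcal/mol around the electronic barrier plus 0.8 kcal/mol took in at least four in five of these reactions: keep it for a further reaction.

Here: 9.1 kcal/mol by the sum, 9.1 kcal/mol by the calculation: 0.0 kcal/mol apart, inside the margin. B3LYP-D3(BJ)/def2-SVP puts this step's electronic barrier too low: on the same geometries ωB97M-V/def2-TZVP gives 15.3 kcal/mol.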